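`CC(C)CC[C@:1]1([N:9](C)C)[N:6]=[N:3]1`

Start with what the drawing settles. The reactant holds a three-membered ring of one carbon and two nitrogens, with a double bond between the two nitrogens. C1, the ring carbon, bears two groups: a dimethylamino group, attached through N9, and an isopentyl chain. The reaction as drawn is `CC(C)CC[C@:1]1([N:9](C)C)[N:6]=[N:3]1>>CC(C)CC[C:1][N:9](C)C.[N:6]#[N:3]`. C1-N6 and C1-N3 break, N6 and N3 leave as dinitrogen, and C1 keeps the amino group and the chain. The step drawn here, read from left to right, is a loss of dinitrogen from a diazirine to a carbene.

That much needs no computing. What does need it? How high is the saddle point of this step? Counted from what, and in which energy? Does the height stay put when the method changes and the geometries do not? Does a surrounding medium move it? And where does the path end, relative to its start? A height quoted with these questions left open gives a sceptic nothing to check.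

The terms come before the number: unless something else is named, an energy here is an electronic energy at ωB97M-V/def2-TZVP on geometries from B3LYP-D3(BJ)/def2-SVP in the gas phase, and a barrier is counted from the reactant at its lowest located minimum. For this saddle point the calculation finds a barrier of 19.6 kcal/mol in electronic energy above the reactant at its lowest located minimum at ωB97M-V/def2-TZVP//B3LYP-D3(BJ)/def2-SVP in the gas phase.

Is that figure the barrier, then, or one barrier among several? Hold the structures fixed and replace only the method that assigns them an energy. In the calculation, the barrier in electronic energy above the reactant at its lowest located minimum in the gas phase, always with the saddle point and the minima on both sides as optimised at B3LYP-D3(BJ)/def2-SVP, comes to 17.2 kcal/mol at B3LYP-D3(BJ)/def2-SVP, 22.0 kcal/mol at PBE0-D3(BJ)/def2-SVP, 23.2 kcal/mol at ωB97X-D/def2-SVP and 19.6 kcal/mol at ωB97M-V/def2-TZVP.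

The next thing to pin down is the distance of each method from the one that produced the geometries. In electronic energy in the gas phase, the change from B3LYP-D3(BJ)/def2-SVP to PBE0-D3(BJ)/def2-SVP//B3LYP-D3(BJ)/def2-SVP raises the barrier, counted from the reactant at its lowest located minimum, by 4.8 kcal/mol. In electronic energy in the gas phase, the change from B3LYP-D3(BJ)/def2-SVP to ωB97X-D/def2-SVP//B3LYP-D3(BJ)/def2-SVP raises the barrier, counted from the reactant at its lowest located minimum, by 6.0 kcal/mol.

One variable remains, the surroundings of the molecule. What happens to the height once a polar continuum replaces empty space? Going from the gas phase to a conductor-like polarizable continuum model of acetonitrile at B3LYP-D3(BJ)/def2-SVP, in electronic energy, lowers the barrier, counted from the reactant at its lowest located minimum, by 1.3 kcal/mol. And with a second solvent, treated by two different models? Going from the gas phase to a conductor-like polarizable continuum model of toluene at B3LYP-D3(BJ)/def2-SVP, in electronic energy, moves the barrier, counted from the reactant at its lowest located minimum, by 0.7 kcal/mol, which counts as about the same. Going from the gas phase to the SMD (solvation model based on density) continuum model of toluene at B3LYP-D3(BJ)/def2-SVP, in electronic energy, moves the barrier, counted from the reactant at its lowest located minimum, by 0.5 kcal/mol, which counts as about the same.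

That leaves the end of the path, with the carbon and the dinitrogen apart.

The step has a reaction energy of -21.8 kcal/mol in electronic energy between the minima at the two ends of the path at ωB97M-V/def2-TZVP//B3LYP-D3(BJ)/def2-SVP in the gas phase.

It also has a reaction energy of -17.0 kcal/mol in electronic energy between the minima at the two ends of the path at B3LYP-D3(BJ)/def2-SVP in the gas phase.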